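On the left of `C/[N:7]=[C:9](\C(F)(F)F)[O:6][c:4]1ccc(Cl)cc1>>C[N:7]([C:9](C(F)(F)F)=[O:6])[c:4]1ccc(Cl)cc1`, C9 carries the trifluoromethyl group and is bonded to both O6 and N7, N7 carries a methyl group, and C4 is a ring carbon with a chlorine para to it. Across the arrow, C4-N7 forms and C4-O6 breaks, while O6-C9 rises to a double bond and C9-N7 drops to a single bond.

The step drawn here, read from left to right, is a Chapman rearrangement.

The forecaster pictured N7 attacking C4 with the ring accepting negative charge at that carbon. It reasoned that the para chlorine would help only mildly. The forecaster thought that the trifluoromethyl group would make N7 a weaker nucleophile and raise the barrier somewhat. The forecaster judged poor overlap between the nitrogen lone pair and the ring to be the main cost. For the energy of the whole step, the forecaster argued that a carbonyl bearing nitrogen would be much more stable than the starting arrangement, and that the step should run clearly downhill.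

A convention comes first: unless something else is named, an energy here is an electronic energy at ωB97M-V/def2-TZVP on geometries from B3LYP-D3(BJ)/def2-SVP in the gas phase, and a barrier is counted from the reactant at its lowest located minimum. The calculation places the saddle point at a barrier in electronic energy above the reactant at its lowest located minimum at ωB97M-V/def2-TZVP//B3LYP-D3(BJ)/def2-SVP in the gas phase that comes to 43.8 kcal/mol. The blind forecast of 38.0 kcal/mol for the barrier in electronic energy above the reactant at its lowest located minimum at ωB97M-V/def2-TZVP//B3LYP-D3(BJ)/def2-SVP in the gas phase came out 5.8 kcal/mol too low.

The same saddle point can be quoted in other kinds of energy. Zero-point energy is the vibrational energy that a molecule keeps even in its lowest vibrational state. With that term included, the step has a barrier in electronic energy with zero-point energy above the reactant at its lowest located minimum at ωB97M-V/def2-TZVP//B3LYP-D3(BJ)/def2-SVP in the gas phase that comes to 42.0 kcal/mol. Enthalpy brings a barrier in enthalpy above the reactant at its lowest located minimum at ωB97M-V/def2-TZVP//B3LYP-D3(BJ)/def2-SVP in the gas phase that comes to 42.0 kcal/mol. Moving on to free energy gives a barrier in free energy (harmonic, 1 atm) above the reactant at its lowest located minimum at ωB97M-V/def2-TZVP//B3LYP-D3(BJ)/def2-SVP in the gas phase that comes to 42.7 kcal/mol. With the low modes treated after Grimme, the figure is a barrier in free energy (low modes after Grimme, 1 atm) above the reactant at its lowest located minimum at ωB97M-V/def2-TZVP//B3LYP-D3(BJ)/def2-SVP in the gas phase that comes to 42.3 kcal/mol. A change of standard state brings a barrier in free energy (low modes after Grimme, 1 M) above the reactant at its lowest located minimum at ωB97M-V/def2-TZVP//B3LYP-D3(BJ)/def2-SVP in the gas phase that comes to 42.3 kcal/mol.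

The starting point of the count is a choice as well. A second zero lies on the path itself, and from there the step has a barrier in electronic energy above the minimum at the reactant end of the path at ωB97M-V/def2-TZVP//B3LYP-D3(BJ)/def2-SVP in the gas phase that comes to 45.1 kcal/mol.

Where the step leads is the remaining question. The step has a reaction energy of -18.2 kcal/mol in electronic energy between the minima at the two ends of the path at ωB97M-V/def2-TZVP//B3LYP-D3(BJ)/def2-SVP in the gas phase. The geometry method gives a reaction energy of -19.1 kcal/mol in electronic energy between the minima at the two ends of the path at B3LYP-D3(BJ)/def2-SVP in the gas phase. The step also shows a reaction energy of -21.4 kcal/mol in electronic energy between the separate, relaxed molecules of the two sides at ωB97M-V/def2-TZVP//B3LYP-D3(BJ)/def2-SVP in the gas phase. The blind forecast of -17.0 kcal/mol for the reaction energy in electronic energy between the separate, relaxed molecules of the two sides at ωB97M-V/def2-TZVP//B3LYP-D3(BJ)/def2-SVP in the gas phase came out 4.4 kcal/mol too high.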